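`[N-:6]=[N+:9]=[O:2].C[C:7]#[C:1]c1cccc(Cl)c1`

Which bonds among O2, N6, C1 and C7 have to be made and broken in `[N-:6]=[N+:9]=[O:2].C[C:7]#[C:1]c1cccc(Cl)c1>>C[c:7]1[n:6][n:9][o:2][c:1]1-c1cccc(Cl)c1`?

The step drawn here, read from left to right, is a 1,3-dipolar cycloaddition of nitrous oxide to an alkyne. Two bonds form, O2-C1 and N6-C7, and none breaks as drawn.

What does each partner bring to those bonds? Nitrous oxide is a chain of three atoms with N9 at its centre, drawn with a double bond to N6 and a double bond to O2. N6 carries a formal negative charge and N9 a formal positive charge. The alkyne has the triple bond C1-C7 between two substituted carbons. C1, the carbon that meets O2, bears a chlorophenyl group with its chlorine meta to the alkyne. C7, the carbon that meets N6, bears a methyl group.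

What is new in the product? It has a five-membered ring of C1, C7, N6, N9 and O2, and it is drawn with the formal charges on N6 and N9 gone. C1 now bears O2 beside its chlorophenyl group, and C7 bears N6 beside its methyl group. The former triple bond C1-C7 and the former double bonds O2-N9 and N9-N6 are now bonds of that ring.

The geometries come from B3LYP-D3(BJ)/def2-SVP; the barriers, electronic energies in the gas phase, count from the separated molecules. +5.4 kcal/mol: by so much this step's barrier moves from B3LYP-D3(BJ)/def2-SVP, 24.8 kcal/mol, to ωB97M-V/def2-TZVP, 30.2 kcal/mol. The moves of 119 steps computed alike in its class have the median +5.5 kcal/mol; eight of ten moves range from +5.1 kcal/mol to +5.8 kcal/mol: this step lies inside that span. For a next step of this class computed alike, add the class's median to its barrier at B3LYP-D3(BJ)/def2-SVP and allow 0.4 kcal/mol either way for the barrier at ωB97M-V/def2-TZVP: no fewer than eight of ten counted steps lay within the allowance. If nothing is added, this step's barrier at B3LYP-D3(BJ)/def2-SVP is 5.4 kcal/mol off the one at ωB97M-V/def2-TZVP; the class's median added gives a sum of 30.3 kcal/mol, 0.1 kcal/mol away: within the allowance. This step belongs to the 119 steps counted.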